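On seeing the structures, the forecaster pictured an exchange of partners around a ring of four atoms. What has to be known before that thought can be weighed? The structures come at the head of the list. The reactant is `C[NH:5][CH2:6][NH:9][O:1]N` and the product is `C[NH:5][NH:9][CH2:6][O:1]N`. In the reactant the methylene carbon C6 sits between N5, which bears the methyl group, and N9, and N9 is bonded to O1, which carries an amino group. Between the two drawings C6-N5 breaks and N9-O1 breaks, while C6-O1 forms and N9-N5 forms. The bond from C6 to N9 stands in both drawings, and C6, N5, N9 and O1 make up the ring of four atoms at the transition state.

How high should the climb be? The forecaster reasoned that a weak nitrogen-oxygen bond and a carbon-nitrogen bond would be traded for a stronger carbon-oxygen bond and a nitrogen-nitrogen bond. The forecaster argued that the polarity of the groups should help. It reasoned that a four-centre exchange of sigma bonds would suffer from tight angles and poor orbital overlap, so it expected a barrier above that of an ordinary substitution and below that of plain homolysis.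

What should the saddle point look like? The forecaster expected C6-O1 to be partly made there and N9-O1 to be stretched but partly intact. The forecaster assumed that bond making and bond breaking would run evenly and that little energy would be released, so it guessed a central transition state.

Which distances does the calculation give for the ring? The geometry of the saddle point shows 1.65 Å for C6-N5 and 2.22 Å for N9-O1 and 2.09 Å for C6-O1 and 1.73 Å for N9-N5 at the transition state. A length says nothing yet on how much bonding is left, and a convention is needed for that question: charges are IAO charges and bond orders are Wiberg bond orders in the IAO basis, at B3LYP-D3(BJ)/def2-SVP on the data set's geometries. For the two breaking bonds, the bond order of N9-O1 at the transition state, 0.23, is smaller than that of C6-N5, 0.66. For the two forming bonds, the bond order of C6-O1 at the transition state, 0.23, is smaller than that of N9-N5, 0.66. What share of its change does each breaking bond show? C6-N5 stands at 36% of its change in bond order at the transition state, and N9-O1 stands at 80% of its change in bond order. For the forming pair, C6-O1 stands at 23% of its change in bond order, and N9-N5 stands at 64% of its change in bond order. Taken bond by bond, making and breaking thus run less evenly than the forecaster assumed. Over the whole ring, the four forming and breaking bonds have made 51% of their change in bond order on average. Where does the charge sit? The calculation gives -0.58 e on O1 and 0.04 e on C6.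

Now the energies, and what has to be known about them beforehand is their convention: energies are given in electronic energy at B3LYP-D3/TZVP in the gas phase, unless something else is named, and a barrier is counted from the reactant as the data set optimised it on its own. The RGD1 data set reports no path followed from this saddle point at a DFT level; it assigned the saddle point to this reaction with a trained classifier; the energies, at B3LYP-D3/TZVP, are the set's own, and the bond orders and charges are ours, at B3LYP-D3(BJ)/def2-SVP on the set's geometries. The data set lists this step in the opposite direction: the side told here as the reactant is the one that it lists as the product, and the barrier told here is counted from the data set's own energies of the saddle point and of that side. For the climb the calculation gives a 70.4 kcal/mol barrier in electronic energy at B3LYP-D3/TZVP in the gas phase (above the reactant as the data set optimised it on its own). Between the two sides it gives a reaction energy of -14.4 kcal/mol in electronic energy at B3LYP-D3/TZVP in the gas phase (between the molecules of the two sides, each as the data set optimised it on its own). At this level the calculation thus shows more energy released than the forecaster assumed. For the back reaction it gives a reverse barrier of 84.9 kcal/mol in electronic energy at B3LYP-D3/TZVP in the gas phase (above the product as the data set optimised it on its own).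

What became of each item? On the barrier: the blind forecast of 50.0 kcal/mol for the barrier in electronic energy at B3LYP-D3/TZVP in the gas phase (above the reactant as the data set optimised it on its own) was 20.4 kcal/mol too low. On the breaking bond to oxygen: the blind forecast of 1.90 Å for N9-O1 at the transition state was 0.32 Å too short. On the forming bond to oxygen: the forecast of 2.00 Å for C6-O1 was 0.09 Å too short, which counts as a hit. On the position of the saddle point: the blind forecast that the transition state would be central holds: the transition state is central.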